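Question: how does the double hydrogen transfer from `NNN` to `CCC=O` run along its path, where does the transition state lie, and how high is the barrier?

The answer starts from the structures as drawn. In `CC[CH:1]=[O:3]` the carbonyl carbon C1 bears an ethyl group, one hydrogen and the doubly bonded oxygen O3. In `N[NH:5][NH2:6]` three nitrogen atoms form a chain. N5 is the middle atom, carries H5 and has an amino group on one side and N6 on the other. N6 is an end atom of the chain and carries H6 and one further hydrogen. The whole change is `CC[CH:1]=[O:3].N[NH:5][NH2:6]>>CC[CH2:1][OH:3].[H]/[N:6]=[N:5]/N`. The bond C1-H5 forms and the bond O3-H6 forms. The bond N5-H5 breaks and the bond N6-H6 breaks. The bond C1-O3 drops to a single bond, and N5-N6 rises to a double bond. The reacting atoms C1, H5, N5, N6, H6 and O3 make up a ring of six atoms at the transition state. The products are the alcohol `CCCO` and `[H]/N=N/N`.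

What would one expect from these structures alone? The forecaster reasoned that H6 would travel to oxygen as a proton and that H5 would travel to carbon like a hydride. It thought that the shift of the proton to the basic oxygen should be the easier motion, so that O3-H6 should change before N5-H5. The forecaster reasoned that the transfer to carbon would demand the heavier reorganisation at C1 and N5. The forecaster argued that breaking two bonds and forming two in one pass through a ring should be demanding, so a high barrier was expected. The transition state was guessed to be central. The forecaster expected a single continuous passage with no intermediate on the way.

Now the path itself. Two conventions are needed: barriers are counted from the complex of the two partners; unless something else is named they are given in electronic energy, in the gas phase, at B3LYP-D3(BJ)/def2-SVP, and the bond orders are of Wiberg's kind, in the IAO basis and the charges are IAO charges.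

Near the reactant end the thing to look at is how close the two hydrogens stand to their new partners: at 1% of the stretch of the path in which the bonds change the electronic energy at B3LYP-D3(BJ)/def2-SVP in the gas phase is 4.9 kcal/mol above the complex of the two partners, with C1-H5 at 1.98 Å (bond order 0.04), O3-H6 at 1.89 Å (0.05), N5-H5 at 1.04 Å (0.87), N6-H6 at 1.04 Å (0.87).

Where does the top of the path lie? According to the calculation, the transition state lies at 58% of the stretch of the path in which the bonds change. The climb to it comes out as a barrier of 20.6 kcal/mol in electronic energy above the complex of the two partners at B3LYP-D3(BJ)/def2-SVP in the gas phase. Beside it stands a barrier of 32.1 kcal/mol in electronic energy above the complex of the two partners at ωB97M-V/def2-TZVP//B3LYP-D3(BJ)/def2-SVP in the gas phase. On the height: the blind forecast of 32.0 kcal/mol for the barrier in electronic energy above the complex of the two partners at B3LYP-D3(BJ)/def2-SVP in the gas phase came out 11.4 kcal/mol too high. On the place of the saddle point: the blind forecast that the transition state would be central does not hold: judged by how far the bond changes have come, the transition state is early.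

How do the four bonds to hydrogen stand relative to one another at the saddle point? The calculation finds that N5-H5 and C1-H5 are about equally far along at the transition state, and that at the transition state, N6-H6 and O3-H6 are about equally far along. Between the two pairs, at the transition state, C1-H5 is further along than O3-H6. On the sequence along the path: the blind forecast that O3-H6 would change before N5-H5 along the path stays open: the calculation does not settle it.

Beyond the saddle point the same four distances are the ones to watch, now from the side of the alcohol. Near the product end, at 97% of the stretch of the path in which the bonds change the electronic energy at B3LYP-D3(BJ)/def2-SVP in the gas phase is -3.0 kcal/mol above the complex of the two partners, with C1-H5 at 1.11 Å (bond order 0.87), O3-H6 at 0.99 Å (0.71), N5-H5 at 1.78 Å (0.07), N6-H6 at 1.60 Å (0.17).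

What remains is the form of the passage as a whole: the blind forecast that the path would run in one stage holds: along the path the bonds change in one stage.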